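The forecaster thought first of a group transfer through a ring, in which one molecule hands two groups to the other. The reaction as drawn is `N=[C:2]=[NH:1].C[NH:5][N:6](C)[CH3:9]>>[H]/N=[C:2](\[NH2:1])[CH3:9].C/[N:5]=[N:6]/C`. Partner A is `C[NH:5][N:6](C)[CH3:9]`, which bears H5, N5, N6 and C9, and partner B is `N=[C:2]=[NH:1]`, which bears N1 and C2.

What changes can be read off the structures. N5-H5 breaks and N1-H5 forms, which carries the hydrogen across. N6-C9 breaks and C9-C2 forms, which carries the methyl group across. The reacting atoms form a ring of six atoms at the transition state. The products are `[H]/N=C(/C)N` and `C/N=N/C`.

How high would the barrier be? The forecaster reasoned that the migrating group is a saturated carbon and not a hydrogen. Such a carbon, it reasoned, would have to be bonded weakly to N6 and to C2 at once. The forecaster judged this arrangement to be costly, and it expected a barrier of the kind met in alkyl migrations that heat alone does not bring about. The forecaster thought that C2 could take up the methyl group since electrons could shift onto N1, and that the hydrogen transfer to N1 would help.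

Where would the transition state lie? The forecaster reasoned that the product side should be favourable, so it expected a central transition state.

What lengths would the methyl carbon show? The forecaster expected the methyl transfer to be the main motion. The new bond C9-C2 should then still be long, and N6-C9 should be stretched past its normal length.

Now the optimised geometry, beginning with the forming carbon-carbon bond. The saddle point has C9-C2 at 2.11 Å at the transition state, and the same bond ends as C9-C2 at 1.51 Å at the product end of the path. The blind forecast of 2.15 Å for C9-C2 at the transition state is 0.04 Å longer than the calculated value and counts as a hit.

The bond that releases the methyl group comes next. It starts as N6-C9 at 1.45 Å at the reactant end of the path and the saddle point shows N6-C9 at 2.19 Å at the transition state. On this length, the forecast of 1.95 Å for N6-C9 is 0.24 Å shorter than the calculated value.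

The hydrogen is the remaining mover. The optimised structure has N5-H5 at 1.06 Å and N1-H5 at 1.69 Å.

How far has each bond come? For what follows, bond orders are Wiberg bond orders in the IAO basis and charges are IAO charges, at B3LYP-D3(BJ)/def2-SVP. On the methyl side, N6-C9 has made 62% of its change in bond order at the transition state, and C9-C2 has made 42% of its change in bond order. On the hydrogen side, N5-H5 has made 19% of its change in bond order, and N1-H5 has made 16% of its change in bond order. Over the whole ring, the four forming and breaking bonds have made 35% of their change in bond order on average. As to the place of the saddle point on the path, the blind forecast that the transition state would be central does not hold: this is an early transition state.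

What does it cost to reach this shape? For the energies, the level is ωB97M-V/def2-TZVP//B3LYP-D3(BJ)/def2-SVP in the gas phase and the energies are given in electronic energy, unless something else is named; a barrier is counted from the complex of the two partners. Bending the two molecules takes 67.9 kcal/mol of electronic energy to distort partner A into its transition-state shape at B3LYP-D3(BJ)/def2-SVP in the gas phase. The other molecule needs 30.1 kcal/mol of electronic energy to distort partner B into its transition-state shape at B3LYP-D3(BJ)/def2-SVP in the gas phase. Against these stands an electronic interaction energy of -25.7 kcal/mol between the two distorted partners at the transition state at B3LYP-D3(BJ)/def2-SVP in the gas phase.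

The ends of the path are separated by a reaction energy of -17.2 kcal/mol in electronic energy between the minima at the two ends of the path at ωB97M-V/def2-TZVP//B3LYP-D3(BJ)/def2-SVP in the gas phase.

The height of the saddle point is the last question. The calculation finds a barrier of 85.0 kcal/mol in electronic energy above the complex of the two partners at ωB97M-V/def2-TZVP//B3LYP-D3(BJ)/def2-SVP in the gas phase. The blind forecast of 49.0 kcal/mol for the barrier in electronic energy above the complex of the two partners at ωB97M-V/def2-TZVP//B3LYP-D3(BJ)/def2-SVP in the gas phase lies 36.0 kcal/mol under the calculated value.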